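Bonds to make and break in `COC(OC)[C@@H:7]([C:1]#[CH:4])[O:2][CH:3]=[CH2:9]>>COC(OC)[CH:7]=[C:1]=[CH:4][CH2:9][CH:3]=[O:2]`: C9-C4 has to form, O2-C7 has to break. As drawn, from left to right, this step is a propargyl Claisen-type [3,3]-sigmatropic rearrangement to an allene.

The reactant, `[CH:4]#[C:1][C@@H:7]([O:2][CH:3]=[CH2:9])C(OC)OC`, is a vinyl propargyl ether with a terminal alkyne. Start at O2: it links C7 on one side to C3 of the vinyl group on the other. C7 is a stereocentre and bears one hydrogen, the alkyne carbon C1 and a dimethoxymethyl group, which is an acetal carbon with two methoxy groups and one hydrogen. The alkyne runs from C1 to C4, and C4 carries one hydrogen. The vinyl group runs from C3, bearing one hydrogen, to C9, a methylene end. So C9, C3, O2, C7, C1 and C4 make an open chain of six atoms, and the two ends of that chain are the atoms that have to bond.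

Four other bonds change order as drawn. C3-O2 rises to a double bond. C9-C3 drops to a single bond. C7-C1 rises to a double bond. C1-C4 drops from a triple to a double bond. At the saddle point the reacting atoms form a ring of six atoms.

What's new in the product, `COC([CH:7]=[C:1]=[CH:4][CH2:9][CH:3]=[O:2])OC`: an allene along C7, C1 and C4, and an aldehyde at C3, with O2 as its carbonyl oxygen. C7 now bears one hydrogen and the dimethoxymethyl group, C4 bears one hydrogen and the methylene C9, and C9 links the allene to the aldehyde carbon.

Barriers from the reactant at its lowest located minimum, in electronic energy, in the gas phase, on geometries optimised at B3LYP-D3(BJ)/def2-SVP. This step's barrier is 28.4 kcal/mol at B3LYP/def2-SVP and 26.1 kcal/mol at B3LYP-D3(BJ)/def2-SVP: it moves by -2.3 kcal/mol. That move has a median of -2.3 kcal/mol in its class (112 steps computed alike) and runs from -3.9 kcal/mol to -1.1 kcal/mol in eight of ten: this step lies inside that span. The barrier at B3LYP/def2-SVP with the class's median added came within 1.6 kcal/mol of the barrier at B3LYP-D3(BJ)/def2-SVP in eight of ten or more of these steps: allow for as much on a next step of the class. On this step itself 28.4 kcal/mol with the median added gives 26.1 kcal/mol, 0.0 kcal/mol from the 26.1 kcal/mol at B3LYP-D3(BJ)/def2-SVP: within that allowance; taken as it is, the barrier at B3LYP/def2-SVP misses that at B3LYP-D3(BJ)/def2-SVP by 2.3 kcal/mol; this step is one of the 112 steps counted.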